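`c1ccc([N+:4](=[CH2:3])[O-:1])cc1.O=C[CH:8]=[CH2:5]`

A phenyl ring sits on N4, which carries a formal positive charge. N4 is singly bonded to O1, which carries a formal negative charge, and doubly bonded to the methylene carbon C3. On the other partner a formyl group sits on C8, and C8 is doubly bonded to the methylene end C5. The reaction as drawn is `c1ccc([N+:4](=[CH2:3])[O-:1])cc1.O=C[CH:8]=[CH2:5]>>O=C[C@@H:8]1[CH2:3][N:4](c2ccccc2)[O:1][CH2:5]1`.

The step drawn here, read from left to right, is a 1,3-dipolar cycloaddition of a nitrone to an alkene.

Two bonds form, C3-C8 and O1-C5, and they close a five-membered ring made of C3, N4, O1, C5 and C8. The formyl group stays on C8 and the phenyl ring stays on N4. C3-N4 drops to a single bond, and C8-C5 drops to a single bond. The transition state treated is exo, with the formyl group s-trans to the C8-C5 double bond, and in it the reacting atoms form a ring of five atoms.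

The forecaster reasoned that joining C3 to the formyl-bearing C8 would be the less favoured sense of addition and should raise the barrier over that of the opposite sense. It thought that the reactivity of both partners should work against that rise. For the reaction energy, the forecaster reasoned that two pi bonds would be traded for two sigma bonds as the ring closes and that this exchange should release energy. It expected the lost conjugation between alkene and aldehyde to offset part of that gain.

Throughout, energies are given in electronic energy at ωB97M-V/def2-TZVP//B3LYP-D3(BJ)/def2-SVP in the gas phase and a barrier is counted from the separated molecules, unless something else is named. The calculation gives a barrier of 5.4 kcal/mol in electronic energy above the separated molecules at ωB97M-V/def2-TZVP//B3LYP-D3(BJ)/def2-SVP in the gas phase. The blind forecast of 13.0 kcal/mol for the barrier in electronic energy above the separated molecules at ωB97M-V/def2-TZVP//B3LYP-D3(BJ)/def2-SVP in the gas phase turned out 7.6 kcal/mol too high.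

Vibration comes in next, and the saddle point now stands at a barrier of 7.1 kcal/mol in electronic energy with zero-point energy above the separated molecules at ωB97M-V/def2-TZVP//B3LYP-D3(BJ)/def2-SVP in the gas phase. Seen as a shift, going from electronic energy to electronic energy with zero-point energy at B3LYP-D3(BJ)/def2-SVP in the gas phase raises the barrier, counted from the separated molecules, by 1.7 kcal/mol.

The enthalpy of activation is the difference in enthalpy between the transition state and the reactants at a given temperature and pressure. For this step the climb comes to a barrier of 6.4 kcal/mol in enthalpy above the separated molecules at ωB97M-V/def2-TZVP//B3LYP-D3(BJ)/def2-SVP in the gas phase. Set beside the electronic value, going from electronic energy to enthalpy at B3LYP-D3(BJ)/def2-SVP in the gas phase moves the barrier, counted from the separated molecules, by 1.0 kcal/mol: the two values count as about the same.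

For free energy the calculation places a barrier of 19.6 kcal/mol in free energy (harmonic, 1 atm) above the separated molecules at ωB97M-V/def2-TZVP//B3LYP-D3(BJ)/def2-SVP in the gas phase. As a shift, going from electronic energy to free energy (harmonic, 1 atm) at B3LYP-D3(BJ)/def2-SVP in the gas phase raises the barrier, counted from the separated molecules, by 14.2 kcal/mol. With the treatment of low modes, the saddle point stands at a barrier of 20.3 kcal/mol in free energy (low modes after Grimme, 1 atm) above the separated molecules at ωB97M-V/def2-TZVP//B3LYP-D3(BJ)/def2-SVP in the gas phase. The standard state then enters, first with a barrier of 17.7 kcal/mol in free energy (harmonic, 1 M) above the separated molecules at ωB97M-V/def2-TZVP//B3LYP-D3(BJ)/def2-SVP in the gas phase. The low-mode counterpart is a barrier of 18.4 kcal/mol in free energy (low modes after Grimme, 1 M) above the separated molecules at ωB97M-V/def2-TZVP//B3LYP-D3(BJ)/def2-SVP in the gas phase.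

The step ends at `O=C[C@H]1CON(c2ccccc2)C1`. The path has a -30.5 kcal/mol reaction energy in electronic energy between the minima at the two ends of the path at ωB97M-V/def2-TZVP//B3LYP-D3(BJ)/def2-SVP in the gas phase. The geometry method yields a -24.9 kcal/mol reaction energy in electronic energy between the minima at the two ends of the path at B3LYP-D3(BJ)/def2-SVP in the gas phase. The separated species give a -35.9 kcal/mol reaction energy in electronic energy between the separate, relaxed molecules of the two sides at ωB97M-V/def2-TZVP//B3LYP-D3(BJ)/def2-SVP in the gas phase. The blind forecast of -32.0 kcal/mol for the reaction energy in electronic energy between the separate, relaxed molecules of the two sides at ωB97M-V/def2-TZVP//B3LYP-D3(BJ)/def2-SVP in the gas phase turned out 3.9 kcal/mol too high.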